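Drawn with labels on the reacting atoms, the step is `c1cncc([C:4]2=[CH:5][C@@H:3]3O[C@H:7]2[CH:2]=[CH:1]3)c1>>o1[cH:7][cH:2][cH:1][cH:3]1.c1cncc([C:4]#[CH:5])c1`. The step drawn here, read from left to right, is a retro-Diels-Alder loss of an alkyne from a 7-oxanorbornadiene to a furan. On the reactant side, C4 carries a pyridine ring, bonded through the ring carbon meta to the ring nitrogen, and C4 stands in a double bond to C5, which bears one hydrogen. C4 is also bonded to C7, and C5 to C3. C3 and C7 are the two bridgeheads of the bicycle; each bears one hydrogen and is bonded to the bridging oxygen. The carbons C2 and C1 link C7 to C3, with a double bond between them and one hydrogen on each. The product side holds two separate molecules. One is furan, a five-membered ring of one oxygen and four carbons, each carbon with one hydrogen and the ring with no substituent. The other is an alkyne with the pyridine ring at its C4 end and one hydrogen at its C5 end. No new bond joins two atoms that are unbonded in the reactant. C7-C4 breaks and C3-C5 breaks. C5-C4 rises to a triple bond. C7-C2 rises to a double bond, C1-C3 rises to a double bond, and C2-C1 drops to a single bond. The comparison is of electronic energies in the gas phase; each reaction energy is taken between the separate, relaxed molecules of the two sides; the two levels differ in how the energy is computed, not in the structures: the geometries are those of B3LYP-D3(BJ)/def2-SVP. This step's reaction energy is 9.7 kcal/mol at M06-2X/def2-TZVP and 14.2 kcal/mol at ωB97M-V/def2-TZVP; the shift is +4.5 kcal/mol. Within the class, over 242 counted steps, the same change of level shifts the reaction energy by +4.5 kcal/mol in the median, by +3.7 kcal/mol to +5.5 kcal/mol in eight of ten; this step, one of those counted, lies inside that span. As to a further step of the class, the reaction energy at ωB97M-V/def2-TZVP is estimated as the one at M06-2X/def2-TZVP plus 4.5 kcal/mol, allowing 1.0 kcal/mol, that span's farthest reach from its median; the margin tells how well the one level can stand in for the other in this class, not how accurate either is. On this step 9.7 kcal/mol plus 4.5 kcal/mol gives 14.2 kcal/mol, which is the value computed at ωB97M-V/def2-TZVP to the tenth.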